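The first thought on seeing `c1(n(-c2ccccc2)nnn1)C/[CH:1]=[C:9](\[O:4][CH2:6][CH:7]=[CH2:3])C1CCCCC1>>[CH2:6]=[CH:7][CH2:3][C@H:1](Cc1n(-c2ccccc2)nnn1)[C:9](C1CCCCC1)=[O:4]` is of the carbonyl group that the product carries at C9. As drawn, the step is the Claisen rearrangement of an allyl enol ether. In the reactant, C1 and C9 are joined by a double bond. C9 bears the cyclohexyl group and O4, and O4 bears the allyl chain through C6. C1 bears a methylene group that links it to a tetrazole ring, and that ring carries a phenyl group on nitrogen. Between the two structures, C3-C1 forms and C6-O4 breaks. C9-C1 falls to a single bond, and O4-C9 turns into a double bond. C7-C6 rises to a double bond, and C3-C7 becomes a single bond.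

The forecaster pictured a transition state with an allyl fragment loosely associated with an oxa-allyl fragment. It reasoned that bond breaking would run ahead of bond making. C6-O4 should therefore be strongly stretched at the transition state, and C3-C1 should remain long. The forecaster thought the cyclohexyl group on C9 electron-releasing. It expected this group to stabilise the polarised, enolate-like oxa-allyl fragment and to favour a slightly looser transition state. The same group should bring the barrier under that of the unsubstituted parent. The forecaster judged the tetrazolylmethyl group on C1 mildly electron-withdrawing. Its electronic effect should be small because the methylene group would insulate it. That group should also obstruct the forming bond and might keep it fairly long.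

The structures and energies are those of the neural network potential OrbMol v2. Gas-phase electronic energy is meant, counted from the starting minimum, where nothing else is named. Overall, the computation returns a reaction energy that comes to -20.7 kcal/mol between the minima at either end. For the climb, this step shows a barrier that comes to 28.2 kcal/mol. The blind forecast of 27.0 kcal/mol for the barrier lies 1.2 kcal/mol under the calculated value. One starting conformer underlies the barrier.

Now the structure of the saddle point. GFN2-xTB yielded the bond orders, of Wiberg's kind. The enol ether part of the structure shows a C9-C1 bond order of 1.44 at the transition state and an O4-C9 bond order of 1.36. The allyl part shows a C7-C6 bond order of 1.38 and a C3-C7 bond order of 1.54.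

The breaking bond has a C6-O4 length of 1.43 Å at the path's reactant end. The saddle point carries a C6-O4 bond order of 0.45 at the saddle and C6-O4 at 1.90 Å at the transition state. The forecast of 1.98 Å for C6-O4 is 0.08 Å longer than the calculated value.

The new bond appears with C3-C1 at 1.54 Å at the path's product end. The saddle point carries a C3-C1 bond order of 0.33 in the transition structure and C3-C1 at 2.23 Å in the transition structure. The forecast of 2.32 Å for C3-C1 is 0.09 Å longer than the calculated value. The potential was trained to match ωB97M-V in def2-TZVPD. One shift fitted to DFT on like steps lowered the energy of the saddle point by three tenths of a kcal/mol.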